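`CC(N(C)C)[C:3](C)(O)[CH2:5][NH2:8]`

C3, a tertiary carbon, carries a hydroxyl group, a methyl group, the aminomethyl carbon C5 and a neighbouring carbon that bears a methyl group and a dimethylamino group. C5 bears the primary amino nitrogen N8 and two hydrogens, one of which is H5. The reaction as drawn is `CC(N(C)C)[C:3](C)(O)[CH2:5][NH2:8]>>[NH2+:8]=[CH-:5].CC(N(C)C)[CH:3](C)O`. The steps classed with this one are steps that start from one molecule, taken from two public data sets and computed anew; they share one pattern of bonds with it: a carbon-hydrogen bond forms, a carbon-carbon bond breaks, a carbon-hydrogen bond breaks and a carbon-nitrogen single bond becomes a double bond. In the steps of one class the same bonds change and the same ones share an atom; the members have at most 10 non-hydrogen atoms. The reactant, `CC(N(C)C)[C:3](C)(O)[CH2:5][NH2:8]`, is one open-chain amino alcohol with no formal charge and no ring. C3 bears no hydrogen in the reactant. H5 is the atom shared by two of the changing bonds: C5-H5 breaks and C3-H5 forms. C3-C5 breaks, which cuts the chain between the carbinol carbon and the aminomethyl carbon and leaves two molecules. C5-N8 rises to a double bond. At the saddle point C3, C5 and H5 form a ring of three atoms, and N8 lies outside it. One product, `[CH-:5]=[NH2+:8]`, has two non-hydrogen atoms: C5 bears one hydrogen and a formal negative charge, N8 bears two hydrogens and a formal positive charge, and a double bond joins them. The other product, `C[CH:3](O)C(C)N(C)C`, is a secondary alcohol, and its C3 bears the former H5 where the reactant had C5. Measured from the minimum at the reactant end of the path, the two barriers share one level, B3LYP-D3(BJ)/def2-SVP in the gas phase, which also gave geometries and harmonic frequencies; in this class one molecule passes through the saddle point. The zero-point energy is the vibrational energy left at absolute zero; the saddle point's share less the starting point's is added to the electronic barrier. For this step the calculation gives 75.6 kcal/mol in electronic energy and 71.0 kcal/mol with zero-point energy: its correction is -4.6 kcal/mol. Among 89 steps of this class the correction runs from -5.6 kcal/mol to -4.2 kcal/mol in four cases of five, with -5.0 kcal/mol as its median; the step told here lies inside that range. An estimate for a further step of the class: its electronic barrier with 5.0 kcal/mol taken off, give or take 0.8 kcal/mol; at least four counted steps in five bear that out. The rule's answer for this step is 70.6 kcal/mol, the calculated barrier 71.0 kcal/mol; they part by 0.4 kcal/mol: inside the margin. This step's electronic barrier is better taken from ωB97M-V/def2-TZVP, which on the same geometries gives 83.6 kcal/mol.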